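Start with what sits at the reacting atoms, straight off the drawing: `O=[C:9]1[C@@H:6]2[C@H](c3ccncc3)C[C@@H:2]([CH:4]=[CH:5]2)[O:3]1>>O=[C:9]=[O:3].c1cc([C@@H]2C[CH:2]=[CH:4][CH:5]=[CH:6]2)ccn1`. As drawn, from left to right, this step is a retro-Diels-Alder loss of carbon dioxide from the bicyclic adduct of a 2-pyrone and an alkene.

In the reactant, C9 is a carbonyl carbon: it bears its own exocyclic oxygen and is bonded to ring oxygen O3 and to C6, which makes this a lactone. O3 in turn is bonded to C2. C2 and C6 are the two bridgeheads, each with one hydrogen, and three two-atom bridges run between them, giving three six-membered rings. One bridge is O3-C9. One is C4-C5, drawn as a double bond, with C4 on C2 and C5 on C6. The third is a methylene on C2 plus, on C6, a carbon carrying one hydrogen and a pyridine ring, attached through the ring carbon opposite the nitrogen.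

Two bonds break: C6-C9 and C2-O3. O3-C9 rises to a double bond, and C9 leaves with its two oxygens as carbon dioxide, `O=C=O`. C2-C4 and C5-C6 each rise to a double bond, while C4-C5 drops to a single bond. The new molecule is the six-membered carbocycle `[CH:4]1=[CH:2]C[C@@H](c2ccncc2)[CH:6]=[CH:5]1`, a ring with two double bonds joined through C4-C5. C2 and C6 are now alkene carbons, each with one hydrogen, and neither has a bond to the lost carbon dioxide.

Gas phase, electronic energies, barriers from the reactant at its lowest located minimum; the geometries come from B3LYP-D3(BJ)/def2-SVP. The barrier of this step: 32.0 kcal/mol at B3LYP-D3(BJ)/def2-SVP; 30.0 kcal/mol at B3LYP-D3(BJ)/def2-TZVP; the move, -2.0 kcal/mol. Of its class 244 steps are computed alike: for them that move has a median of -2.4 kcal/mol, and eight of ten lie between -3.0 kcal/mol and -1.9 kcal/mol: this step lies inside that span. The barrier at B3LYP-D3(BJ)/def2-TZVP of a next step computed alike is estimated by its barrier at B3LYP-D3(BJ)/def2-SVP with the class's median added, give or take 0.6 kcal/mol: of the steps counted, eight of ten or more bear that out. Two distances for this step: 2.0 kcal/mol between its barriers at B3LYP-D3(BJ)/def2-SVP and at B3LYP-D3(BJ)/def2-TZVP as they stand, 0.4 kcal/mol once the median is added (29.6 kcal/mol): the latter is within the allowance. This step belongs to the 244 steps counted. This step's barrier is better taken from ωB97M-V/def2-TZVP, which on the same geometries gives 39.2 kcal/mol.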